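Which bonds have to be made and which broken when the two molecules of `C=C[CH:7]=[C:1]=O.CCO[CH:3]=[CH2:8]>>C=C[C@@H:7]1[C:1](=O)[C@@H:3](OCC)[CH2:8]1` react?

The step drawn here, read from left to right, is a [2+2] cycloaddition of a ketene with an alkene to a cyclobutanone.

Take the bonds by their labels. C7-C8 forms, and C1-C3 forms. Nothing breaks outright: C7-C1 drops to a single bond, and C3-C8 drops to a single bond.

Now the two partners. The ketene is `C=C[CH:7]=[C:1]=O`: C1 is its central carbon, doubly bonded to oxygen and to C7, and C7 bears one hydrogen and a vinyl group. The alkene is ethyl vinyl ether, `CCO[CH:3]=[CH2:8]`: C3 bears one hydrogen and the ethoxy group, attached through its oxygen, and C8 is a methylene end.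

In the product, `C=C[C@@H:7]1[C:1](=O)[C@@H:3](OCC)[CH2:8]1`, these four carbons make up a four-membered ring. The carbonyl carbon C1 has C7 on one side and C3 on the other, so the vinyl group and the ethoxy group both stand on carbons next to it. C8 is the ring atom that has no bond to C1. C7 and C3 are each drawn as stereocentres.

As its zero a barrier has the separated molecules; the barriers told here are electronic energies, all at B3LYP-D3(BJ)/def2-SVP; the geometries are those optimised in the gas phase, and a solvent model enters by single-point energies on them. This step's barrier stands at 21.1 kcal/mol in the gas phase and at 20.1 kcal/mol in a conductor-like polarizable continuum model of toluene: a change of -1.0 kcal/mol. Across the 79 steps counted in this class, the shifts centre on a median of -1.7 kcal/mol, with eight of ten inside -3.1 kcal/mol to -0.9 kcal/mol; this step, itself counted, lies within that span. When a further step of the class is taken up, take 1.7 kcal/mol off its barrier in the gas phase to estimate the one in the conductor-like model of toluene; that estimate has a margin of 1.4 kcal/mol (so far does the span reach from its median); the margin speaks of the shift alone and leaves open whether the continuum model is right; at 1.4 kcal/mol the margin is over half of the median's 1.7 kcal/mol: the rule says which way the barrier shifts rather than how far. This step's barrier by the rule is 21.1 kcal/mol less 1.7 kcal/mol, which is 19.4 kcal/mol; the calculation in the conductor-like model of toluene gives 20.1 kcal/mol; the gap, 0.7 kcal/mol, lies inside the margin; with nothing taken off the gap would be 1.0 kcal/mol.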